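Student: Given `C/[N:5]=[C:2](C)/[CH:4]=[C:7](/C)[O:8][C:9](=O)CC#N>>C[N:5](/[C:2](C)=[CH:4]\[C:7](C)=[O:8])[C:9](=O)CC#N`, which bonds change from left to right, and how do the two sides of this step compare?

Tutor: N5-C9 has to be made, and O8-C9 has to be broken. As drawn, from left to right, this step is a 1,5-shift of an acyl group from oxygen to nitrogen. The molecule on the left is an open chain with N5, C2, C4, C7 and O8 in a row, an imine at one end and an enol ester at the other. The imine nitrogen N5 bears a methyl group. C9 is the carbonyl carbon of a cyanoacetyl group: it is bonded to O8, carries its own carbonyl oxygen, and has a methylene group that leads on to the cyano group. In the molecule on the right, the same cyanoacetyl group stands on N5, which is now an amide nitrogen, and O8 has become the oxygen of a ketone at C7, bonded to no other atom. The chain between the two heteroatoms is redrawn as well. N5-C2 drops to a single bond, and C2-C4 rises to a double bond. C4-C7 drops to a single bond, and C7-O8 rises to a double bond. Both sides are a single neutral molecule with the same formula, isomers of each other.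

Each reaction energy is the difference between the reactant and the product, each at its lowest located minimum: what the product side has, less what the reactant side has; geometries, harmonic frequencies and energies are all computed at B3LYP-D3(BJ)/def2-SVP in the gas phase; throughout this class one molecule becomes another; free energies are for ideal gases at 298.15 K, each species at 1 atm. The correction of this step is +0.6 kcal/mol: its reaction energy is -13.5 kcal/mol in electronic energy and -12.9 kcal/mol in free energy. +0.2 kcal/mol is the entropy term by itself: with the count of molecules unchanged, translation carries over and rotation nearly so; the rest of the correction, +0.4 kcal/mol, is zero-point energy and thermal enthalpy. Across all classes, over 14,077 computed steps in which one molecule becomes another (none larger than 26 non-hydrogen atoms), around a median of 0.0 kcal/mol, four in five of the corrections lie from -1.7 kcal/mol to +2.8 kcal/mol; so a step of no known class is estimated by its electronic reaction energy unchanged, with 2.8 kcal/mol as the margin. Counting this class alone, 156 steps give a median correction of +1.4 kcal/mol, four in five between +0.5 kcal/mol and +2.4 kcal/mol; this step's own correction lies inside that range. For a further step of the class: add 1.4 kcal/mol to its electronic reaction energy to obtain the one in free energy; margin 1.0 kcal/mol (how far that range reaches from its median); such a margin covers the correction alone and says nothing of how accurate either reaction energy is. This step by the coarser rule: -13.5 kcal/mol unchanged, against -12.9 kcal/mol from the calculation, a gap of 0.6 kcal/mol, inside that rule's margin of 2.8 kcal/mol. With the class's median instead, -13.5 kcal/mol plus 1.4 kcal/mol makes -12.1 kcal/mol, 0.8 kcal/mol away from the computed -12.9 kcal/mol, inside the class's margin of 1.0 kcal/mol; on this step the rule by the count of molecules is the closer of the two.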